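`CC(=O)c1c[n:2][c:3]([N:8]=[N+:9]=[N-:5])cn1`

On the board we have an azide group on C3, the ring nitrogen N2 right beside C3, and an acetyl group on the ring carbon para to C3: `CC(=O)c1c[n:2][c:3]([N:8]=[N+:9]=[N-:5])cn1>>CC(=O)c1c[n:2]2[c:3](cn1)[n:8][n:9][n:5]2`. N8 is bonded to C3, N9 stands in the middle of the chain, and N5 is its terminal nitrogen. The starting ring is six-membered and holds two nitrogens.

As drawn, from left to right, this step is an azide-tetrazole ring closure.

On the drawing, N2-N5 forms. The drawn product carries a five-membered ring fused to the six-membered one.

What could be said from these drawings alone? The forecaster reasoned that the nitrogen chain would have to bend considerably to bring N5 to N2. It thought that this bending would be the main source of the barrier. The forecaster argued that the ring nitrogens and the acetyl group would pull electron density away from N2. It inferred that a less basic N2 would be a poorer donor to N5, and that this would raise the barrier slightly and reduce the driving force. Against that, the forecaster expected the fused ring to bring stabilisation. It concluded that the closure would be close to thermoneutral and marginally downhill.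

Now we need an energy. Unless something else is named, an energy here is an electronic energy at ωB97M-V/def2-TZVP on geometries from B3LYP-D3(BJ)/def2-SVP in the gas phase, and a barrier is counted from the reactant at its lowest located minimum. For the climb to the saddle point, the calculation finds a barrier in electronic energy above the reactant at its lowest located minimum at ωB97M-V/def2-TZVP//B3LYP-D3(BJ)/def2-SVP in the gas phase that comes to 20.8 kcal/mol.

The blind forecast of 23.0 kcal/mol for the barrier in electronic energy above the reactant at its lowest located minimum at ωB97M-V/def2-TZVP//B3LYP-D3(BJ)/def2-SVP in the gas phase lies 2.2 kcal/mol over the calculated value.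

Let us keep the structures fixed and change only the method. On the geometries optimised at B3LYP-D3(BJ)/def2-SVP, the saddle point's and those of the minima on both sides, the barrier in electronic energy above the reactant at its lowest located minimum in the gas phase comes to 21.3 kcal/mol at B3LYP-D3(BJ)/def2-SVP, 24.2 kcal/mol at M06-2X/def2-TZVP, 20.3 kcal/mol at PBE0-D3(BJ)/def2-TZVP, 22.6 kcal/mol at ωB97X-D/def2-TZVP and 20.8 kcal/mol at ωB97M-V/def2-TZVP. Going from B3LYP-D3(BJ)/def2-SVP to M06-2X/def2-TZVP//B3LYP-D3(BJ)/def2-SVP, in electronic energy in the gas phase, raises the barrier, counted from the reactant at its lowest located minimum, by 2.9 kcal/mol. Likewise, going from B3LYP-D3(BJ)/def2-SVP to ωB97X-D/def2-TZVP//B3LYP-D3(BJ)/def2-SVP, in electronic energy in the gas phase, raises the barrier, counted from the reactant at its lowest located minimum, by 1.3 kcal/mol.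

We finish on where the step leads. The path's two ends give a reaction energy in electronic energy between the minima at the two ends of the path at B3LYP-D3(BJ)/def2-SVP in the gas phase that comes to 3.6 kcal/mol. They also give a reaction energy in electronic energy between the minima at the two ends of the path at ωB97M-V/def2-TZVP//B3LYP-D3(BJ)/def2-SVP in the gas phase that comes to -2.5 kcal/mol. The separated molecules show a reaction energy in electronic energy between the separate, relaxed molecules of the two sides at ωB97M-V/def2-TZVP//B3LYP-D3(BJ)/def2-SVP in the gas phase that comes to -2.5 kcal/mol.

The blind forecast of -1.0 kcal/mol for the reaction energy in electronic energy between the separate, relaxed molecules of the two sides at ωB97M-V/def2-TZVP//B3LYP-D3(BJ)/def2-SVP in the gas phase lies 1.5 kcal/mol over the calculated value and counts as a hit.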